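In the reactant `C=[C:2](/[N:1]=[CH:5]\C)[C:8](N)=O` the vinyl carbon C2 carries three things: a terminal methylene group through a double bond, the imine nitrogen N1, and the carbonyl carbon C8 of a primary amide. N1 is doubly bonded to C5, which bears a hydrogen and a methyl group. C8, C2 and N1 are thus three neighbouring atoms, with C2 in the middle. In the product `C=[C-:2]/[N+:1]([C:8](N)=O)=[CH:5]\C` the amide group stands on nitrogen. C8-N1 forms and C8-C2 breaks, so the amide group moves from one atom to its neighbour, and the reacting atoms form a ring of three atoms at the transition state. As drawn, N1 ends with a formal positive charge and four bonds, and C2 ends with a formal negative charge and no third substituent.

From the structures alone, the forecaster reasoned that the lone pair on N1 would reach for the carbonyl carbon. It pictured a bridged arrangement in which C8 would be shared between C2 and N1. The forecaster thought that the link to C2 would give way only once that bridge was largely built. The new bond should therefore change before the old one, and the path should run in two stages through a single transition state. The forecaster argued that separated charges would be costly in the gas phase and that the product would lie high above the reactant. The transition state should then be late. For the barrier, the forecaster reasoned that the bridged geometry and the high-lying product would make the shift costly. It thought that the amide nitrogen would soften the carbonyl group and, mistakenly, that the acyl group would steady the iminium end (an acyl group withdraws electrons and destabilises an iminium), so it judged that its figure should be trimmed somewhat.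

Two conventions are needed to follow the path: energies are given in electronic energy at B3LYP-D3(BJ)/def2-SVP in the gas phase, unless something else is named, and a barrier is counted from the minimum at the reactant end of the path. Also, the charges are IAO charges and the bond orders are of Wiberg's kind, in the IAO basis. What matters at the start of the stretch is how C8 stands to its two partners, and the calculation gives this: at 1% of the stretch of the path in which the bonds change the electronic energy at B3LYP-D3(BJ)/def2-SVP in the gas phase is 27.0 kcal/mol above the minimum at the reactant end of the path, with C8-N1 at 2.15 Å (bond order 0.04), C8-C2 at 1.55 Å (0.89). The next place to look is beyond the top of the path, where the same two distances are asked about again; there, at 74% of that stretch the energy is 75.4 kcal/mol, with C8-N1 at 1.58 Å (bond order 0.70), C8-C2 at 1.95 Å (0.29). On the location of the saddle point between these, the transition state comes at 67% of the stretch of the path in which the bonds change. On its position: the blind forecast that the transition state would be late holds: judged by how far the bond changes have come, the transition state is late. On the sequence of the two bonds: the forecast that C8-N1 would change before C8-C2 along the path stays open: the calculation does not settle it. On the shape of the path: the forecast that the path would run in two stages does not hold: the path runs in one stage. How high is the top? The calculation gives a barrier in electronic energy above the minimum at the reactant end of the path at B3LYP-D3(BJ)/def2-SVP in the gas phase that comes to 77.0 kcal/mol. A single-point energy on the same geometry gives a barrier in electronic energy above the minimum at the reactant end of the path at ωB97M-V/def2-TZVP//B3LYP-D3(BJ)/def2-SVP in the gas phase that comes to 80.1 kcal/mol. On the height: the blind forecast of 47.0 kcal/mol for the barrier in electronic energy above the minimum at the reactant end of the path at B3LYP-D3(BJ)/def2-SVP in the gas phase lies 30.0 kcal/mol under the calculated value.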